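In `O[C:2]1=[CH:5]C[C:6](O)=[CH:8]N1>>O[C:2]12N[CH:8]1[C:6]1(O)C[CH:5]21` the bonds to be made are C2-C8 and C6-C5, and C2-C5 and C6-C8 each drop to a single bond. The class of this step gathers steps that start from one molecule, drawn from a public data set and recomputed alike, in each of which, as here, two carbon-carbon bonds form and two carbon-carbon double bonds become single bonds. The class takes in which changing bonds share an atom and leaves out all else in a structure; in size the members go up to 9 non-hydrogen atoms.

What is the starting molecule? It is a six-membered ring of five carbons and one nitrogen. The nitrogen stands between C2 and C8, and an unlabelled methylene carbon stands between C5 and C6. The two double bonds of the ring are C2-C5 and C6-C8.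

What sits on the four reacting carbons? C2 carries a hydroxyl group and the ring nitrogen, and C6 carries a hydroxyl group and the methylene carbon. C5 carries one hydrogen and the methylene carbon, and C8 carries one hydrogen and the ring nitrogen.

What is new in the product? C2-C8 closes a three-membered ring with the nitrogen, and C6-C5 closes a three-membered ring with the methylene carbon. Each of the four reacting carbons now has four single bonds, C2 and C6 to a hydroxyl group among them, C5 and C8 to a hydrogen.

And the saddle point? There the reacting atoms form a ring of four atoms.

The geometries come from B3LYP-D3(BJ)/def2-SVP; the barriers, electronic energies in the gas phase, count from the minimum at the reactant end of the path.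

98.1 kcal/mol at B3LYP/def2-SVP, 98.6 kcal/mol at B3LYP-D3(BJ)/def2-SVP: this step's barrier moves by +0.5 kcal/mol between the two. Over 53 steps of the class, computed alike, that change has a median of -0.3 kcal/mol; its middle eight tenths run from -1.6 kcal/mol to +0.1 kcal/mol: this step lies over the upper end of that span. In the median the class hardly moves, by -0.3 kcal/mol: what matters is the allowance; what carries over to a next step computed alike is the barrier at B3LYP/def2-SVP plus the class's median, with an allowance of 1.3 kcal/mol, as an estimate of the barrier at B3LYP-D3(BJ)/def2-SVP: it held in eight of ten or more of these steps. Left as it stands, this step's 98.1 kcal/mol at B3LYP/def2-SVP lies 0.5 kcal/mol from its barrier at B3LYP-D3(BJ)/def2-SVP; the class's median added gives a sum of 97.8 kcal/mol, 0.8 kcal/mol away: within the allowance; for this one step adding the median widens the miss; that allowance is the span's longer side from the median: a step can lie beyond the end nearer the median and within the allowance. The 53 steps counted include this step.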